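B: How long are the forming and the breaking bond at the saddle point of this step, and what does that arrangement cost?

A: The step as drawn: `[O-][N+](=O)c1n(C[N:4](C(C)C)C(C)C)c(nc1)C.[Cl:9][CH2:3]C(=O)NC>>CNC(=O)[CH2:3][N+:4](C(C)C)(C(C)C)Cn1c(cnc1C)[N+](=O)[O-].[Cl-:9]`.

A: In kind, the step is an SN2 attack on an alkyl halide by a tertiary amine.

B: Which bonds have to change?

A: N4-C3 forms. C3-Cl9 breaks. The product side carries a formal positive charge on N4 and a chloride ion.

B: What sits on the two reacting atoms?

A: N4 bears two isopropyl groups and a methylene group. That methylene group stands on a ring nitrogen of the substrate. The ring is a five-membered imidazole, with a methyl group and a nitro group on the carbons next to that nitrogen. C3 bears the chlorine, two hydrogens and the carbonyl carbon of the methylamide group.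

B: Then the open question: how long are N4-C3 and C3-Cl9 at the saddle point?

A: The computed structure shows lengths of 2.05 Å for N4-C3 and 2.33 Å for C3-Cl9 at the transition state.

B: And the reference lengths in the outer pictures?

A: Beside them stand C3-Cl9 at 1.79 Å at the path's reactant end and N4-C3 at 1.51 Å at the product end.

B: How do the three atoms line up at the transition state?

A: The saddle point has N4-C3-Cl9 at 165° in the transition state.

B: What do the bond orders say about the two bonds there?

A: Here, GFN2-xTB provided both the charges and the Wiberg bond orders. The transition state shows a bond order of 0.36 for N4-C3 in the transition structure and a bond order of 0.49 for C3-Cl9.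

B: Which partner gives electrons?

A: In the calculation, the substrate has given up charge at the saddle point, and the chloroacetamide has taken up charge at the saddle point.

B: And the cost of this arrangement?

A: Throughout, gas-phase electronic energy is meant, measured from the complex of both partners, unless noted. OrbMol v2 (a neural network potential) supplied energies and structures. This step shows a barrier of 38.4 kcal/mol. A single starting conformer lies behind the barrier. The potential imitates ωB97M-V/def2-TZVPD.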